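Bonds to make and break in `F[C:9](/[CH:5]=[CH:6]/COC[CH:1]=[CH2:3])=[CH2:2]>>F[C:9]1=[CH:5][C@@H:6]2COC[C@@H:1]2[CH2:3][CH2:2]1`: C6-C1 forms, and C2-C3 forms. No bond is drawn as breaking outright. C6-C5 drops to a single bond, C9-C2 drops to a single bond, and C1-C3 drops to a single bond, while C5-C9 rises to a double bond. The fluorine stays on C9. In the reactant, C6 and C1 are already linked through a chain of methylene, oxygen and methylene. The product therefore has a five-membered ring holding that oxygen, fused at C6-C1 to a six-membered carbocycle that carries the C5-C9 double bond.

The step drawn here, read from left to right, is an intramolecular Diels-Alder reaction.

The geometries come from B3LYP-D3(BJ)/def2-SVP: the saddle point, which has a cis ring fusion, and the minima on both sides were optimised there. Every other level here is a single point on those geometries. Open questions for later me: how high is the barrier at each level, and how far apart do the levels put it?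

The setting, unless another is named: electronic energy, B3LYP-D3(BJ)/def2-SVP, the gas phase, with a barrier measured from the reactant at its lowest located minimum.

Start with the level of the optimisation, where the calculation finds a 22.9 kcal/mol barrier above the reactant at its lowest located minimum, in electronic energy at B3LYP-D3(BJ)/def2-SVP in the gas phase. The single point that keeps the basis set of the optimisation gives a 26.3 kcal/mol barrier above the reactant at its lowest located minimum, in electronic energy at ωB97X-D/def2-SVP//B3LYP-D3(BJ)/def2-SVP in the gas phase. Keeping that functional and changing the basis set, the next single point gives a 28.0 kcal/mol barrier above the reactant at its lowest located minimum, in electronic energy at ωB97X-D/def2-TZVP//B3LYP-D3(BJ)/def2-SVP in the gas phase. The third basis set on that functional gives a 27.0 kcal/mol barrier above the reactant at its lowest located minimum, in electronic energy at ωB97X-D/6-311+G(d,p)//B3LYP-D3(BJ)/def2-SVP in the gas phase.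

Now the other end of the step: what does the product lie at, level by level? The optimisation level has a reaction energy of -36.9 kcal/mol between the reactant and the product, each at its lowest located minimum, in electronic energy at B3LYP-D3(BJ)/def2-SVP in the gas phase. The first single point has a reaction energy of -45.5 kcal/mol between the reactant and the product, each at its lowest located minimum, in electronic energy at ωB97X-D/def2-SVP//B3LYP-D3(BJ)/def2-SVP in the gas phase. The second has a reaction energy of -40.2 kcal/mol between the reactant and the product, each at its lowest located minimum, in electronic energy at ωB97X-D/def2-TZVP//B3LYP-D3(BJ)/def2-SVP in the gas phase. The third has a reaction energy of -41.2 kcal/mol between the reactant and the product, each at its lowest located minimum, in electronic energy at ωB97X-D/6-311+G(d,p)//B3LYP-D3(BJ)/def2-SVP in the gas phase.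

Back to the barrier, with each single point set against the level of the optimisation, in the same order as before. Taking the first single point, in electronic energy in the gas phase, the change from B3LYP-D3(BJ)/def2-SVP to ωB97X-D/def2-SVP//B3LYP-D3(BJ)/def2-SVP raises the barrier, counted from the reactant at its lowest located minimum, by 3.4 kcal/mol. For the second, in electronic energy in the gas phase, the change from B3LYP-D3(BJ)/def2-SVP to ωB97X-D/def2-TZVP//B3LYP-D3(BJ)/def2-SVP raises the barrier, counted from the reactant at its lowest located minimum, by 5.1 kcal/mol. And for the third, in electronic energy in the gas phase, the change from B3LYP-D3(BJ)/def2-SVP to ωB97X-D/6-311+G(d,p)//B3LYP-D3(BJ)/def2-SVP raises the barrier, counted from the reactant at its lowest located minimum, by 4.1 kcal/mol.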